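Both reactions in this pair join one diene, `C=C(C)C(=C)F`, to an aldehyde. The 2-fluorophenyl member is drawn as `C[C:5](=[CH2:2])[C:8](F)=[CH2:1].Fc1ccccc1C[CH:7]=[O:6]>>C[C:5]1=[C:8](F)[CH2:1][O:6][C@H:7](Cc2ccccc2F)[CH2:2]1`, and the fluoro member as `C[C:5](=[CH2:2])[C:8](F)=[CH2:1].FC[CH:7]=[O:6]>>C[C:5]1=[C:8](F)[CH2:1][O:6][C@H:7](CF)[CH2:2]1`. The diene is identical in both members: it carries a methyl group on C5 and a fluorine on C8, and its two terminal carbons are C1 and C2. Two new bonds are drawn for each member: C2-C7 forms and C1-O6 forms, so a ring closes. In the drawn product, C5-C8 has risen to a double bond and C1-C8, C2-C5 and C7-O6 have dropped to single bonds. The aldehydes differ at one place only. C7, the carbonyl carbon, bears a methylene group in both, and that methylene carbon carries either a fluorine or a 2-fluorophenyl ring. The change therefore sits next to a reacting atom and touches none of the reacting atoms directly. What the drawings leave open is the height of the barrier for either aldehyde.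

The forecaster reasoned that a fluorine this close to C7 would pull strongly through the bonds and make the aldehyde a better acceptor for the diene. The ring fluorine of the other member should lie too far from C7 to have that effect. The forecaster expected the ring itself to recover some dispersion energy at the transition state and to offset part of this. The forecaster judged that the pull of the near fluorine would outweigh that gain. The forecaster concluded that the fluoro member would have the lower barrier and guessed a size for the gap.

Unless something else is named, an energy here is an electronic energy at ωB97M-V/def2-TZVP on geometries from B3LYP-D3(BJ)/def2-SVP in the gas phase and a barrier is counted from the separated molecules. The blind forecast that the fluoro member would have the lower barrier holds: the barrier in electronic energy above the separated molecules at ωB97M-V/def2-TZVP//B3LYP-D3(BJ)/def2-SVP in the gas phase for the 2-fluorophenyl member, 27.3 kcal/mol, is higher than that for the fluoro member, 23.9 kcal/mol. On the size of the difference, the blind forecast of 1.5 kcal/mol for the gap by which the fluoro member would lie below the other, both barriers taken in electronic energy above the separated molecules at ωB97M-V/def2-TZVP//B3LYP-D3(BJ)/def2-SVP in the gas phase, came out 1.9 kcal/mol too small, which counts as a hit. In the calculation, the barrier in electronic energy above the separated molecules at ωB97M-V/def2-TZVP//B3LYP-D3(BJ)/def2-SVP in the gas phase of the 2-fluorophenyl member lies 3.4 kcal/mol above that of the fluoro member.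

The two transition states come next, and for these, charges are IAO charges and bond orders are Wiberg bond orders in the IAO basis, at B3LYP-D3(BJ)/def2-SVP. The change stands next to C7. The bond to look at is C2-C7, the new bond at that atom. The optimised structures have 1.96 Å for C2-C7 and 2.10 Å for C1-O6 at the transition state of the 2-fluorophenyl member, and 1.97 Å for C2-C7 and 2.14 Å for C1-O6 at the transition state of the fluoro member. The two members are about the same in the C2-C7 distance, the charge on C2, the charge on C1, the charge on C7 and the charge on O6, all at the transition state. At the oxygen end of the forming ring, C1-O6 at the transition state of the 2-fluorophenyl member, 2.10 Å, is shorter than that bond at the transition state of the fluoro member, 2.14 Å. Within each member the two new bonds can be set against each other: at the transition state of the 2-fluorophenyl member, C1-O6 is less advanced than C2-C7, and at the transition state of the fluoro member, C1-O6 is less advanced than C2-C7. As for the position along the path, the transition state is central in both members.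

The step ends with the ring closed, and the reaction energy in electronic energy between the separate, relaxed molecules of the two sides at ωB97M-V/def2-TZVP//B3LYP-D3(BJ)/def2-SVP in the gas phase for the 2-fluorophenyl member, -28.0 kcal/mol, is higher than that for the fluoro member, -29.1 kcal/mol. Finally, the level of the geometries gives its own pair of barriers: the barrier in electronic energy above the separated molecules at B3LYP-D3(BJ)/def2-SVP in the gas phase for the fluoro member, 16.7 kcal/mol, is lower than that for the 2-fluorophenyl member, 21.2 kcal/mol.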